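I start with `N#Cc1cccc([C:4]#[C:5][CH2:2][B:7]2OCCO2)c1`. A benzene ring holds a cyano group, and meta to it the ring holds C4, one end of a triple bond. The other end is C5. C5 is joined to the methylene carbon C2, and C2 carries B7. B7 sits in a ring with two oxygen atoms. The other molecule is `[CH2:3]=[O:8]`, formaldehyde: C3 doubly bonded to O8, with only hydrogens on C3.

Now the whole step: `N#Cc1cccc([C:4]#[C:5][CH2:2][B:7]2OCCO2)c1.[CH2:3]=[O:8]>>N#Cc1cccc([C:4](=[C:5]=[CH2:2])[CH2:3][O:8][B:7]2OCCO2)c1`. As drawn, from left to right, this step is a propargylboration of an aldehyde, in which the far end of the triple bond takes the carbonyl carbon over a ring of six.

I read the changes straight off the drawing. C4-C3 forms. B7-O8 forms. C2-B7 breaks. That makes two bonds formed and one broken. C5-C2 rises to a double bond. O8-C3 drops to a single bond. C4-C5 is drawn triple on the left and double on the right. So boron leaves C2 for O8, and C3 lands on C4. The product is `[CH2:2]=[C:5]=[C:4]([CH2:3][O:8][B:7]1OCCO1)c1cccc(C#N)c1`: C4, C5 and C2 in a row joined by two double bonds, with C3 on C4 and O8 on B7. The ring around B7 is drawn the same on both sides.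

Two things remain open: the place of the transition state on the path, and the timing of the three bonds. To follow the path I fix my terms. Bond orders are Wiberg bond orders in the IAO basis. The level is B3LYP-D3(BJ)/def2-SVP in the gas phase, the energies are given in electronic energy and a barrier is counted from the complex of the two partners, unless something else is named.

Where does the transition state lie? 59% of the stretch of the path in which the bonds change lies before the transition state. The three forming and breaking bonds have made 42% of their change in bond order at the transition state, on average: by that measure (under 40% early, over 60% late) it is central; where it lies on the way, in per cent of the stretch, is another measure.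

I look at C4-C3, B7-O8 and C2-B7 at that spot. Once 59% of the stretch of the path in which the bonds change lies behind, the electronic energy at B3LYP-D3(BJ)/def2-SVP in the gas phase has come to 9.7 kcal/mol above the complex of the two partners; C4-C3 measures 2.19 Å (bond order 0.30), B7-O8 measures 1.53 Å (0.72), C2-B7 measures 1.76 Å (0.63). The climb comes out as a 9.7 kcal/mol barrier at B3LYP-D3(BJ)/def2-SVP in the gas phase, in electronic energy, above the complex of the two partners. Right beside it stands an 11.4 kcal/mol barrier at ωB97M-V/def2-TZVP//B3LYP-D3(BJ)/def2-SVP in the gas phase, in electronic energy, above the complex of the two partners.

Which of the two new bonds has come further there, and where does C2-B7 stand? At the transition state, C4-C3 is less advanced than B7-O8, and B7-O8 is further along than C2-B7 at the transition state. C2-B7 and C4-C3 are about equally far along at the transition state.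

Do the bonds change together or one after the other? Along the path B7-O8 changes before C4-C3, and along the path B7-O8 changes before C2-B7. Along the path C4-C3 and C2-B7 change together. The path has a single stage.

At which point of the stretch is each bond half changed? B7-O8 is half changed at 41% of the stretch of the path in which the bonds change, C4-C3 is half changed at 68% of that stretch, and C2-B7 is half changed at 69% of that stretch.

I turn to C4-C3, B7-O8 and C2-B7 once more, further down the path. Once 99% of the stretch of the path in which the bonds change lies behind, the electronic energy at B3LYP-D3(BJ)/def2-SVP in the gas phase has come to 18.4 kcal/mol below the complex of the two partners; C4-C3 measures 1.56 Å (bond order 0.92), B7-O8 measures 1.37 Å (1.09), C2-B7 measures 2.44 Å (0.08). At 99% of that stretch the path is not yet at its end: the energy there lies 19.4 kcal/mol above the minimum at the product end of the path. The calculation gives a -37.8 kcal/mol reaction energy at B3LYP-D3(BJ)/def2-SVP in the gas phase, in electronic energy, between the minima at the two ends of the path.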